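`N1(CC[N:2](CC1)Cc1ccc([N+](=O)[O-])o1)c1ccc(cc1)C.[CH3:8][Br:6]`

The forecaster thought of the lone pair on N2 when it saw this step on our board: `N1(CC[N:2](CC1)Cc1ccc([N+](=O)[O-])o1)c1ccc(cc1)C.[CH3:8][Br:6]>>O=[N+](c1ccc(o1)C[N+:2]1([CH3:8])CCN(c2ccc(C)cc2)CC1)[O-].[Br-:6]`. In kind, the step is an SN2 attack on an alkyl halide by a tertiary amine. Reading the drawing, we see that N2-C8 forms and C8-Br6 breaks, that N2 carries a formal positive charge in the product, and that bromide appears as an anion. We also see a furan ring bearing a nitro group, joined to N2 through a methylene group.

The forecaster expected N2 to attack C8 from the rear and bromide to leave in the same act. It reasoned that two neutral partners giving a cation and an anion should pay for that separation of charge. The forecaster argued that a methyl carbon and a good leaving group should ease that cost. It reasoned that contacts from the departing bromide to weakly acidic hydrogens on the methylene groups should ease it further. It thought that the large polarisable substrate should also help to carry the developing charges. The forecaster pictured a late transition state with C8-Br6 stretched and N2-C8 noticeably longer than its final bond. The forecaster assumed that the tertiary amine would keep N2-C8 longer than it would be for ammonia.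

Let us now turn to the calculation. Behind structures and energies stands the neural network potential OrbMol v2. Let us note on the board that gas-phase electronic energy is meant, measured from the two partners' complex, unless noted. We ask how high the step stands, and here we find a barrier of 27.4 kcal/mol. The blind forecast of 20.0 kcal/mol for the barrier came out 7.4 kcal/mol too low. The path was followed from one initial conformer.

Before we look at the saddle point itself, a word on our terms: bond orders (Wiberg) and charges were taken from GFN2-xTB. How far have the two bonds come there? The structure has N2-C8 with a bond order of 0.41 at the saddle and C8-Br6 with a bond order of 0.53. Then we ask how the charge lies between the two partners. The substrate has given up charge at the saddle point, and the bromomethane has taken up charge at the saddle point.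

We take the bond to bromine now, with a C8-Br6 distance of 1.94 Å at the reactant end of the path beside a C8-Br6 length of 2.48 Å in the transition state. The forecast of 2.50 Å for C8-Br6 ended up 0.02 Å too long. The bond to nitrogen gets the same treatment, and we write down N2-C8 at 1.50 Å at the end of the path and N2-C8 at 1.92 Å in the transition state. The forecast of 2.10 Å for N2-C8 turned out 0.18 Å too long. The potential mimics ωB97M-V with def2-TZVPD.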